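`C[Si](C)(C)C[C:7]1=[N:4][C@H:6](C)[CH2:2]1`

The ring carbon C7 carries a trimethylsilylmethyl group and is doubly bonded to N4. The silicon stands one carbon away from C7. N4 is also bonded to C6, which carries a methyl group and one hydrogen. C6 is in turn bonded to C2, a methylene carbon with no substituent, and C2 is bonded to C7. The reactant as drawn is a four-membered ring.

The step as drawn is `C[Si](C)(C)C[C:7]1=[N:4][C@H:6](C)[CH2:2]1>>C[Si](C)(C)C[C:7](=[CH2:2])/[N:4]=[CH:6]/C`.

As drawn, from left to right, this step is a four-electron ring opening of a 1-azetine.

C2-C6 breaks. C2-C7 rises to a double bond, N4-C6 rises to a double bond, and C7-N4 drops to a single bond. In the open chain, C7 bears the methylene end, and C6 keeps its methyl group and its hydrogen.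

How high does the saddle point between these two structures lie? From which starting point is that height counted, and how does the number change with that starting point? What do other levels make of the same structures, and what does a continuum medium do to the number?

What follows is electronic energy at ωB97M-V/def2-TZVP on geometries from B3LYP-D3(BJ)/def2-SVP in the gas phase wherever nothing else is named, with each barrier counted from the reactant at its lowest located minimum. On that footing the calculation arrives at a barrier in electronic energy above the reactant at its lowest located minimum at ωB97M-V/def2-TZVP//B3LYP-D3(BJ)/def2-SVP in the gas phase that comes to 35.3 kcal/mol.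

Another starting point is the minimum at the reactant end of the path, and the count from there yields a barrier in electronic energy above the minimum at the reactant end of the path at ωB97M-V/def2-TZVP//B3LYP-D3(BJ)/def2-SVP in the gas phase that comes to 35.2 kcal/mol.

Now the levels, set side by side on one set of structures. The barrier in electronic energy above the reactant at its lowest located minimum in the gas phase, always with the saddle point and the minima on both sides as optimised at B3LYP-D3(BJ)/def2-SVP, comes to 32.4 kcal/mol at B3LYP-D3(BJ)/def2-SVP, 35.1 kcal/mol at M06-2X/def2-TZVP, 34.3 kcal/mol at PBE0-D3(BJ)/def2-TZVP and 35.3 kcal/mol at ωB97M-V/def2-TZVP. Each of the two other levels can also be read against the level of the geometries. In electronic energy in the gas phase, the change from B3LYP-D3(BJ)/def2-SVP to M06-2X/def2-TZVP//B3LYP-D3(BJ)/def2-SVP raises the barrier, counted from the reactant at its lowest located minimum, by 2.7 kcal/mol. Alongside that shift, in electronic energy in the gas phase, the change from B3LYP-D3(BJ)/def2-SVP to PBE0-D3(BJ)/def2-TZVP//B3LYP-D3(BJ)/def2-SVP raises the barrier, counted from the reactant at its lowest located minimum, by 1.9 kcal/mol.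

The continuum media come last, beginning with two models of one solvent. Going from the gas phase to a conductor-like polarizable continuum model of acetonitrile at B3LYP-D3(BJ)/def2-SVP, in electronic energy, moves the barrier, counted from the reactant at its lowest located minimum, by 1.0 kcal/mol, which counts as about the same, while going from the gas phase to the SMD (solvation model based on density) continuum model of acetonitrile at B3LYP-D3(BJ)/def2-SVP, in electronic energy, raises the barrier, counted from the reactant at its lowest located minimum, by 1.6 kcal/mol. The second solvent is treated with the same pair of models. Going from the gas phase to a conductor-like polarizable continuum model of toluene at B3LYP-D3(BJ)/def2-SVP, in electronic energy, moves the barrier, counted from the reactant at its lowest located minimum, by 0.5 kcal/mol, which counts as about the same, while going from the gas phase to the SMD (solvation model based on density) continuum model of toluene at B3LYP-D3(BJ)/def2-SVP, in electronic energy, moves the barrier, counted from the reactant at its lowest located minimum, by 0.9 kcal/mol, which counts as about the same.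

What remains is where the step leads, from the ring to the open chain. The path has a -5.4 kcal/mol reaction energy in electronic energy between the minima at the two ends of the path at B3LYP-D3(BJ)/def2-SVP in the gas phase. The step shows a -1.4 kcal/mol reaction energy in electronic energy between the minima at the two ends of the path at ωB97M-V/def2-TZVP//B3LYP-D3(BJ)/def2-SVP in the gas phase.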